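`c1ccc(O[C:3]2=[CH:6][CH2:2][N:5]=[N:9][CH2:1]2)cc1`

Notes to self, reading the drawing: a phenoxy group sits on C3, and C3 is bonded directly to C1, a methylene carbon that carries N9. The other methylene carbon, C2, carries N5 and has C6 as its carbon neighbour; C6 bears one hydrogen. The step as drawn: `c1ccc(O[C:3]2=[CH:6][CH2:2][N:5]=[N:9][CH2:1]2)cc1>>c1ccc(O[C:3]([CH:6]=[CH2:2])=[CH2:1])cc1.[N:9]#[N:5]`. The step drawn here, read from left to right, is a retro-Diels-Alder loss of dinitrogen from a 3,6-dihydropyridazine to a diene.

The left side is a single molecule, `[CH:6]1=[C:3](Oc2ccccc2)[CH2:1][N:9]=[N:5][CH2:2]1`, a six-membered ring of four carbons and two adjacent nitrogens. Its carbon-carbon double bond joins C3 and C6, and its nitrogen-nitrogen double bond joins N5 and N9. The right side has two molecules: the diene `[CH2:2]=[CH:6][C:3](=[CH2:1])Oc1ccccc1`, an open chain running C1, C3, C6, C2, and dinitrogen, `[N:9]#[N:5]`. Two bonds break, C1-N9 and C2-N5, and these are the only links between the carbon chain and the nitrogen pair. No two atoms that were apart on the left become bonded on the right. The new bonding lies between existing neighbours: C1-C3 rises to a double bond, C6-C2 rises to a double bond, and N5-N9 rises to a triple bond, while C3-C6 drops to a single bond. C1 and C2 end up as the two termini of the diene, with C3 and C6 as its inner carbons.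

Reaction energies are differences between the separate, relaxed molecules of the two sides; all energies are electronic energies in the gas phase; one set of geometries, optimised at B3LYP-D3(BJ)/def2-SVP, serves both levels. This step's reaction energy is -38.7 kcal/mol at M06-2X/def2-TZVP and -37.7 kcal/mol at ωB97M-V/def2-TZVP; the shift is +1.0 kcal/mol. Among the 345 steps counted for this class, the median shift is +1.1 kcal/mol, with eight of ten between +0.6 kcal/mol and +1.8 kcal/mol; among those counted, this step lies inside that span. As to a further step of the class, the reaction energy at ωB97M-V/def2-TZVP is estimated as the one at M06-2X/def2-TZVP plus 1.1 kcal/mol, usually to within 0.7 kcal/mol, that span's farthest reach from its median; the margin tells how well the one level can stand in for the other in this class, not how accurate either is. Worked on this step, -38.7 kcal/mol plus 1.1 kcal/mol makes -37.6 kcal/mol; the value computed at ωB97M-V/def2-TZVP is -37.7 kcal/mol; the difference, 0.1 kcal/mol, is inside the margin.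

How often such an estimate holds was counted on some computed cases of the class; for further cases it may hold less often.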